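In `CCC/[N:7]=[CH:2]/[CH:4]=[CH:8]\[O:1][SiH:9](C)C>>CCC[N:7](/[CH:2]=[CH:4]\[CH:8]=[O:1])[SiH:9](C)C`, N7-Si9 has to form and O1-Si9 has to break. The step drawn here, read from left to right, is a 1,5-shift of a silyl group from oxygen to nitrogen. The reactant holds an open chain of five heavy atoms between the two ends of the shift, N7, C2, C4, C8 and O1, with a double bond N7-C2, a single bond C2-C4, a double bond C4-C8 and a single bond C8-O1. N7 is an imine nitrogen and bears a propyl group, while C2, C4 and C8 each bear one hydrogen. O1 is the oxygen of an enol ether and carries the silyl group, whose silicon atom Si9 bears one hydrogen and two methyl groups. Both structures are drawn neutral, with formal charges on none of their atoms. Along the chain, N7-C2 drops to a single bond, C2-C4 rises to a double bond, C4-C8 drops to a single bond and C8-O1 rises to a double bond. In the product, N7 is an amine-type nitrogen bearing the propyl group, C2 and Si9, and O1 is the oxygen of an aldehyde group at C8. The geometries come from B3LYP-D3(BJ)/def2-SVP; the barriers, electronic energies in the gas phase, count from the reactant at its lowest located minimum. The barrier of this step: 5.7 kcal/mol at B3LYP/def2-SVP; 3.8 kcal/mol at B3LYP-D3(BJ)/def2-SVP; the move, -1.9 kcal/mol. Of its class 64 steps are computed alike: for them that move has a median of -1.5 kcal/mol, and eight of ten lie between -4.2 kcal/mol and -0.7 kcal/mol: this step lies inside that span. Here the allowance outweighs the class's median move, -1.5 kcal/mol; for a next step computed alike expect the barrier at B3LYP-D3(BJ)/def2-SVP within 2.7 kcal/mol of its barrier at B3LYP/def2-SVP plus the class's median: of the steps counted, eight of ten or more bear that out. With nothing added this step's barriers at B3LYP/def2-SVP and at B3LYP-D3(BJ)/def2-SVP lie 1.9 kcal/mol apart; once the median is added the distance is 0.4 kcal/mol (the sum: 4.2 kcal/mol): within the allowance. This step is itself among the 64 steps counted.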